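Start with what you can read off the drawing, the groups on and around the atoms that react: `COC(=O)[C@@]1(CO)C[C@@H:5]2[CH:9]=[N:6][C@@:2]1(C)[N:3]=[N:7]2>>COC(=O)[C@@]1(CO)C[CH:5]=[CH:9][N:6]=[C:2]1C.[N:7]#[N:3]`. What sits on C2? A methyl group, and C2 carries no hydrogen. Its other three neighbours are N3, N6 and a ring carbon that bears no label. That unlabelled carbon is quaternary, and it holds a methyl ester group and a hydroxymethyl group, which places both of them on the carbon next to C2. And what sits on C5? One hydrogen, and its three other neighbours are N7, C9 and a methylene group. That methylene group joins C5 to the quaternary carbon. C9 carries one hydrogen as well. N3, N6 and N7 carry no substituent at all. All the atoms of the drawing are formally neutral, on both sides of the arrow.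

The step drawn here, read from left to right, is a retro-Diels-Alder loss of dinitrogen from the bicyclic adduct of an azine and an alkene.

Now the skeleton of `COC(=O)[C@@]1(CO)C[C@@H:5]2[CH:9]=[N:6][C@@:2]1(C)[N:3]=[N:7]2`. How are its rings built? C2 and C5 are the bridgeheads, and three bridges of two atoms each join them: N3 with N7, N6 with C9, and the quaternary carbon with the methylene group. Any two of these bridges make up a six-membered ring.

Which bonds go? C2-N3 breaks, and N7-C5 breaks in the same step, one bond at each bridgehead. That removes the whole bridge of N3 and N7 from the skeleton. What leaves? The dinitrogen `[N:7]#[N:3]`, in which N3-N7 rises to a triple bond. What stays behind? The other two bridges, which now form the single six-membered ring of `COC(=O)[C@@]1(CO)C[CH:5]=[CH:9][N:6]=[C:2]1C`, with N6 as its one nitrogen atom. In that ring C5-C9 rises to a double bond, C2-N6 rises to a double bond, and C9-N6 drops to a single bond. C2 and C5 are drawn as stereocentres in the reactant and as ring carbons of double bonds in the product. The quaternary carbon stands as a stereocentre on both sides. It keeps its ester and hydroxymethyl groups, and C2 keeps its methyl group.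

A bond's progress is the share made of its change in Wiberg bond order from end to end of the path; the energies, electronic, in the gas phase, at B3LYP-D3(BJ)/def2-SVP, count from the minimum at the reactant end of the path. The step has a barrier of 6.1 kcal/mol and a reaction energy of -38.1 kcal/mol. The saddle point in numbers: C2-N3 1.81 Å (bond order 0.58) and N7-C5 1.81 Å (bond order 0.59). There the two breaking bonds have come 37% of their way on the mean; in its class, 376 steps computed alike, the median is 39% and eight of ten lie between 36% and 42%: this step lies at the lower edge of that span, within a point of its end. Cut in two at their median reaction energy, -35.3 kcal/mol, these steps stand so: the more downhill half has its saddle points at a median of 38%, the other half at 39%: within a point of each other: in this class the two halves do not part; this step is of the more downhill half. Beside two other classes computed alike, from the most downhill on, each with its median reaction energy and the median of how far the bonds have come at its saddle points: this step's own class, 376 steps: -35.3 kcal/mol, 39%; 32 steps of the kind a cycloreversion of a primary ozonide to a carbonyl oxide and a carbonyl compound: -10.1 kcal/mol, 54%; 147 steps of the kind a Nazarov cyclisation: -5.0 kcal/mol, 41%. Within 3 points of the median of this step's class: there lie eight of ten or more of its steps, and so much a next step of the class has to allow for.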